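Start with what is drawn: `CS[C:9](=[S:5])[O:1][c:7]1cccc(C#N)c1>>CS[C:9]([S:5][c:7]1cccc(C#N)c1)=[O:1]`. On the left, C9 carries three things: a methylthio group, a double bond to S5 and a single bond to O1. O1 links C9 to C7, a carbon of a benzene ring, and the ring bears a cyano group meta to C7. On the right, the ring is bonded to S5, and O1 holds the double bond to C9. So C7-S5 forms and C7-O1 breaks. O1-C9 rises to a double bond, and C9-S5 drops to a single bond. As drawn, from left to right, this step is a 1,3 shift of an aryl group from oxygen to sulfur in O-aryl thiono compounds.

What has to be known here? How high does the saddle point between these two structures lie? Does that height stay put when the word barrier changes its meaning? And from which point is it measured?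

Any height needs a convention behind it. What follows is electronic energy at ωB97M-V/def2-TZVP on geometries from B3LYP-D3(BJ)/def2-SVP in the gas phase, with each barrier counted from the reactant at its lowest located minimum, wherever nothing else is named. The calculation arrives at a 40.5 kcal/mol barrier at ωB97M-V/def2-TZVP//B3LYP-D3(BJ)/def2-SVP in the gas phase, in electronic energy, above the reactant at its lowest located minimum.

A bare electronic energy leaves the vibrations of the molecule out of account. What happens once zero-point energy is added? The saddle point then carries a 38.9 kcal/mol barrier at ωB97M-V/def2-TZVP//B3LYP-D3(BJ)/def2-SVP in the gas phase, in electronic energy with zero-point energy, above the reactant at its lowest located minimum. The thermal terms are the next thing to ask about, so what of the enthalpy? The computed value is a 38.8 kcal/mol barrier at ωB97M-V/def2-TZVP//B3LYP-D3(BJ)/def2-SVP in the gas phase, in enthalpy, above the reactant at its lowest located minimum.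

The free energy of activation is the difference in Gibbs free energy between the transition state and the reactant, the quantity that enters the rate constant of transition-state theory. A sceptic asks for that number directly. The harmonic treatment of the vibrations gives a 40.1 kcal/mol barrier at ωB97M-V/def2-TZVP//B3LYP-D3(BJ)/def2-SVP in the gas phase, in free energy (harmonic, 1 atm), above the reactant at its lowest located minimum. What changes when the low modes are handled after Grimme? The calculation then reports a 39.4 kcal/mol barrier at ωB97M-V/def2-TZVP//B3LYP-D3(BJ)/def2-SVP in the gas phase, in free energy (low modes after Grimme, 1 atm), above the reactant at its lowest located minimum. One assumption remains, the standard state: what does a change of it do to these two values? The harmonic treatment now gives a 40.1 kcal/mol barrier at ωB97M-V/def2-TZVP//B3LYP-D3(BJ)/def2-SVP in the gas phase, in free energy (harmonic, 1 M), above the reactant at its lowest located minimum, and the treatment after Grimme gives a 39.4 kcal/mol barrier at ωB97M-V/def2-TZVP//B3LYP-D3(BJ)/def2-SVP in the gas phase, in free energy (low modes after Grimme, 1 M), above the reactant at its lowest located minimum.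

Where does the count begin? There is one molecule here, with no partner to separate from. All the figures so far start from the reactant at its lowest located minimum. The minimum at the reactant end of the path is a starting point of its own, and it has to be checked. Here the path has a 40.5 kcal/mol barrier at ωB97M-V/def2-TZVP//B3LYP-D3(BJ)/def2-SVP in the gas phase, in electronic energy, above the minimum at the reactant end of the path.

Where does the step lead? The step has a reaction energy of -14.9 kcal/mol at ωB97M-V/def2-TZVP//B3LYP-D3(BJ)/def2-SVP in the gas phase, in electronic energy, between the minima at the two ends of the path. It also has a reaction energy of -13.5 kcal/mol at B3LYP-D3(BJ)/def2-SVP in the gas phase, in electronic energy, between the minima at the two ends of the path.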